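`CS[C@@H]1[C@@H](C)[C@@H:1]2[CH:4]=[N:2][C@H:3]1[N:7]=[N:8]2>>CS[C@@H]1[C@@H](C)[CH:1]=[CH:4][N:2]=[CH:3]1.[N:8]#[N:7]`

`C[C@@H]1[C@@H](C=O)[C@@H:3]2[N:7]=[N:8][C@H:1]1[CH:4]=[N:2]2>>C[C@@H]1[C@@H](C=O)[CH:3]=[N:2][CH:4]=[CH:1]1.[N:8]#[N:7]`

The two reactions shown share their class: either one, taken from left to right as drawn, is a retro-Diels-Alder loss of dinitrogen from the bridged adduct of an azine and an alkene or allene.

The two structures differ in one group: the methylthio member carries a methylthio group where the formyl member carries a formyl group. The atom labels name the same positions in both reactions, and the bond changes are the same in each. The left-hand side is one bridged bicyclic molecule whose bridgehead carbons, C1 and C3, are linked by three two-atom bridges: C4 and N2 joined by a double bond, N7 and N8 joined by a double bond, and a pair of ring carbons bearing the substituents. The right-hand side is two molecules: a six-membered ring with one nitrogen atom, and dinitrogen. C1-N8 and C3-N7 are gone. C1-C4 rises to a double bond, and C3-N2 rises to a double bond, while N2-C4 drops to a single bond. N8-N7 rises to a triple bond. No pair of atoms unbonded on the left-hand side is bonded on the right-hand side. The changed group sits on the ring carbon bonded to C3, next to an atom whose bonds change. It is attached through sulfur in the methylthio member and through the formyl carbon in the formyl member, and it keeps this position on the right-hand side, beside the double bond C3-N2.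

A difference of 1.0 kcal/mol or less is too close to call; above that, the lower reaction energy is the more negative or less positive one; for both members the reaction energy is taken between the separate, relaxed molecules of the two sides, right-hand side less left-hand side; the four reaction energies are electronic energies, computed at B3LYP-D3(BJ)/def2-SVP; the four numbers rest on the structures optimised in the gas phase.

For the reaction energy in the gas phase the calculation returns -32.1 kcal/mol for the methylthio member and -29.3 kcal/mol for the formyl member; the methylthio member's reaction energy is the lower of the two, by 2.8 kcal/mol.

The methylthio member's reaction energy in a conductor-like polarizable continuum model of toluene amounts to -30.7 kcal/mol, the formyl member's to -27.9 kcal/mol; the difference comes to 2.8 kcal/mol, and the lower value belongs to the methylthio member.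

Subtracting the methylthio member's reaction energy from the formyl member's gives the energy of a formal exchange: the formyl member's reaction forwards, the methylthio member's backwards.

The shifts from the gas phase to the conductor-like model of toluene are +1.4 kcal/mol (the methylthio member) and +1.4 kcal/mol (the formyl member): the difference stays at +2.8 kcal/mol, the same to the tenth.

From 385 reactions of this class 416 pairs were formed and counted: a pair's difference changes by a median of 0.2 kcal/mol, against 1.3 kcal/mol for a reaction energy alone, both as sizes; in eight pairs out of ten the change is 0.4 kcal/mol or less; ranking is possible in the gas phase for 191 pairs: in the conductor-like model of toluene the ranking comes out the same in 179, opposite in none, too close to call in 12; this pair was itself counted for the class.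

Given a further pair from this class, the difference in the conductor-like model of toluene can be put equal to the one in the gas phase, a rule that is off by 0.4 kcal/mol or less eight times out of ten; of the 191 ranked pairs the ranking survives in 179; single reaction energies are shifted at least twice as much, 1.3 kcal/mol against 0.2 kcal/mol in the median; what is measured is the change of medium, not the error of the continuum model.

In this pair the difference is the same to the tenth at both settings, within the rule's 0.4 kcal/mol; the ranking is the same both times: the methylthio member lies lower in the gas phase and in the conductor-like model of toluene.

How often such an estimate holds was counted on some computed cases of the class; for further cases it may hold less often.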